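Two bonds have to be made in `[N-:3]=[N+:9]=[O:2].CN(C)C(=O)[C:6]1=[CH:8]CCC1>>CN(C)C(=O)[C@:6]12CCC[C@H:8]1[N:3]=[N:9][O:2]2`: O2-C6 and N3-C8. Nothing has to break outright in the drawing. C6-C8 drops to a single bond, and O2-N9 drops to a single bond. N3-N9 is drawn double on both sides.

The step drawn here, read from left to right, is a 1,3-dipolar cycloaddition of nitrous oxide to an alkene.

Check the atoms one by one, and believe only what the drawing shows. O2 is the terminal oxygen of the three-atom partner. N9 is its central nitrogen, with the formal positive charge, and N3 is the terminal nitrogen, with the formal negative charge. C6 belongs to the five-membered carbocycle and carries the dimethylamide group, and it holds no hydrogen on either side of the arrow. C8 is its neighbour in that ring and carries one hydrogen. On the right, C6 is bonded to O2 and C8 to N3, so a second ring of five atoms closes, made of O2, C6, C8, N3 and N9. This new ring shares C6-C8 with the carbocycle. The calculation has the transition state s-cis: the carbonyl group on C6 has its oxygen on the same side of its bond to C6 as the double bond C6-C8.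

The drawing is silent on energy, so the remaining questions go to the calculation. Unless something else is named, barriers are counted from the complex of the two partners and given in electronic energy, in the gas phase, at B3LYP-D3(BJ)/def2-SVP. Bond orders are Wiberg bond orders in the IAO basis.

Where do O2 and C6, and N3 and C8, stand at the opening of the stretch? 1% into the stretch of the path in which the bonds change, the electronic energy at B3LYP-D3(BJ)/def2-SVP in the gas phase stands at 13.1 kcal/mol above the complex of the two partners; O2-C6 is 2.53 Å long (bond order 0.04), N3-C8 is 2.43 Å long (0.06).

C6 and C8 remain the atoms to ask about. Where on this path does the transition state lie? The transition state comes at 40% of the stretch of the path in which the bonds change.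

What share of the change in O2-C6 and N3-C8 has been made by that point? The two forming bonds have made 36% of their change in bond order at the transition state, on average: by that measure (under 40% early, over 60% late) it is early; where it lies on the way, in per cent of the stretch, is another measure.

How high does the transition state stand, at each of two levels? In the calculation the climb comes out as a 24.7 kcal/mol barrier at B3LYP-D3(BJ)/def2-SVP in the gas phase, in electronic energy, above the complex of the two partners. Beside it stands a 29.7 kcal/mol barrier at ωB97M-V/def2-TZVP//B3LYP-D3(BJ)/def2-SVP in the gas phase, in electronic energy, above the complex of the two partners.

The path has a single stage.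

What lengths do O2-C6 and N3-C8 reach on the other side of the transition state? 99% into the stretch of the path in which the bonds change, the electronic energy at B3LYP-D3(BJ)/def2-SVP in the gas phase stands at 4.6 kcal/mol below the complex of the two partners; O2-C6 is 1.56 Å long (bond order 0.84), N3-C8 is 1.49 Å long (0.96). The path goes on beyond the point at 99% of that stretch: the energy there is still 4.8 kcal/mol above the minimum at the product end of the path. The calculation finds a reaction energy of -9.4 kcal/mol at B3LYP-D3(BJ)/def2-SVP in the gas phase, in electronic energy, between the minima at the two ends of the path.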